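Problem. For the step `N[NH:9][CH:1]1C[C:6]1=[C:7]=[O:8]>>N[NH:9][C:7](=[O:8])[C:6]1=[CH:1]C1`, how high is the barrier, and where does the transition state stand between the two sides? On the convention of the answer: energies are given in electronic energy at B3LYP-D3/TZVP in the gas phase, unless something else is named, and a barrier is counted from the reactant as the data set optimised it on its own. The RGD1 data set gives the energies, at B3LYP-D3/TZVP; ours, on the set's geometries, are the bond orders and charges, at B3LYP-D3(BJ)/def2-SVP; the set assigned the saddle point to this reaction with a trained classifier, and it reports no path followed from it at a DFT level. The data set lists this step in the opposite direction: the side told here as the reactant is the one that it lists as the product, and the barrier told here is counted from the data set's own energies of the saddle point and of that side.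

Solution. Read the structures as drawn. The reactant `N[NH:9][CH:1]1C[C:6]1=[C:7]=[O:8]` is a three-membered carbon ring. Its carbon C1 carries the hydrazine nitrogen N9, and its neighbour in the ring, C6, carries an exocyclic ketene made of C7 and O8. In the product `N[NH:9][C:7](=[O:8])[C:6]1=[CH:1]C1` the nitrogen is bonded to C7, which is now a carbonyl carbon attached to the ring by a single bond, and the ring holds a double bond between C6 and C1. Set side by side, the two drawings fix the bookkeeping. N9-C1 breaks. N9-C7 forms. C6-C1 rises to a double bond, and C7-C6 drops to a single bond. The atoms N9, C1, C6 and C7 make up a ring of four at the transition state, and the product side is one molecule.

What should such a saddle point cost, and what should it look like? The forecaster reasoned that the lone pair on nitrogen would be a good nucleophile toward the central ketene carbon, and that this should help the new bond. It reasoned that the ketene would lie close to the carbon that gives up the nitrogen, since both hang off the small ring. Against this, the forecaster, mistakenly treating C1 as unactivated although it is allylic to the ketene's C7-C6 double bond, argued that the breaking bond would be a strong single bond to a saturated carbon with no help for the leaving group. It expected poor overlap in a four-membered arrangement, and it thought that the cyclopropene of the product would be only partly paid for by amide-type delocalization. From these points the forecaster concluded that the shift should be demanding. For the geometry the forecaster pictured a fairly symmetric bridging nitrogen. It expected the new bond to be somewhat the shorter of the two, since the ketene carbon was thought to be an eager electrophile.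

Now the height. For this shift the calculation gives a 61.8 kcal/mol barrier in electronic energy at B3LYP-D3/TZVP in the gas phase (above the reactant as the data set optimised it on its own). On the barrier: the blind forecast of 40.0 kcal/mol for the barrier in electronic energy at B3LYP-D3/TZVP in the gas phase (above the reactant as the data set optimised it on its own) came out 21.8 kcal/mol too low. The two sides are compared by a reaction energy in electronic energy at B3LYP-D3/TZVP in the gas phase (between the molecules of the two sides, each as the data set optimised it on its own) that comes to -5.2 kcal/mol. At this level the step is downhill, so the forecaster's guess that the cyclopropene would be only partly paid for did not hold. For the way back the calculation gives a 66.9 kcal/mol reverse barrier in electronic energy at B3LYP-D3/TZVP in the gas phase (above the product as the data set optimised it on its own).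

Next the geometry of the four-membered ring. The calculation puts the nitrogen at 1.89 Å for N9-C1 and 1.59 Å for N9-C7 at the transition state. On the breaking bond: the forecast of 2.05 Å for N9-C1 came out 0.16 Å too long. On the forming bond: the forecast of 1.90 Å for N9-C7 came out 0.31 Å too long.

The last question is where the saddle point stands between the two sides, and it is asked of the bond orders. A word on terms: by bond order is meant the Wiberg bond order in the IAO basis, by charge the IAO charge, at B3LYP-D3(BJ)/def2-SVP on the data set's geometries. For the two bonds to nitrogen the calculation gives a bond order of 0.56 for N9-C1 at the transition state and a bond order of 0.78 for N9-C7. As shares of each bond's change: N9-C1 has made 46% of its change in bond order, and N9-C7 has made 66% of its change in bond order. Averaged over both: on average the two forming and breaking bonds stand at 56% of their change in bond order. The carbon frame shows a bond order of 1.21 for C6-C1 and a bond order of 1.14 for C7-C6. The carbonyl bond has a bond order of 1.86 for C7-O8. On the position: this is a central transition state.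

The answer: a barrier of 61.8 kcal/mol in electronic energy at B3LYP-D3/TZVP in the gas phase (above the reactant as the data set optimised it on its own); a central transition state.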